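`CC(=O)OC[C@:6]1(C(F)(F)F)[CH2:1][C:2](=O)[O:8]1>>CC(=O)OC[C:6](C(F)(F)F)=[O:8].O=[C:2]=[CH2:1]`

`O=[C:2]1[CH2:1][C@@:6](c2ccco2)(C(F)(F)F)[O:8]1>>O=[C:2]=[CH2:1].FC(F)(F)[C:6](c1ccco1)=[O:8]`

One class holds both reactions shown: taken from left to right as drawn, either one is a [2+2] cycloreversion of a beta-lactone to a ketene and a carbonyl compound.

One group differs between the two structures: the acetoxymethyl member carries an acetoxymethyl group on C6, and the 2-furyl member carries a 2-furyl group on that atom. Left-hand side, each member: one beta-lactone, a four-membered ring. The ring runs C6, C1, C2, O8 and back to C6; C1 is the ring methylene and C2 the ring carbonyl carbon. Right-hand side, each member: two molecules, ketene and a carbonyl compound. Ketene is built from C1 and C2, with the carbonyl oxygen that C2 already has. The carbonyl compound is built on C6, with O8 as its carbonyl oxygen. Bond changes, the same for both members: C1-C6 breaks and O8-C2 breaks. C1-C2 rises to a double bond. C6-O8 rises to a double bond. The changed group sits directly on C6, an atom whose bonds change, on each side: on a ring carbon in the beta-lactone, on the carbonyl carbon in the carbonyl compound. In the acetoxymethyl member its methylene carbon is bonded to C6, with the ester unit further off. In the 2-furyl member the furan carbon next to the furan oxygen is bonded to C6. Ketene carries neither group.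

Both reaction energies are defined alike: the difference between the separate, relaxed molecules of the two sides, with the left-hand side subtracted; the four reaction energies are computed at B3LYP-D3(BJ)/def2-SVP for the gas phase; reactants and products keep the structures optimised at B3LYP-D3(BJ)/def2-SVP, where their harmonic frequencies are computed as well; lower means more negative or less positive, and a lower member is named only where the two differ by more than 1.0 kcal/mol; each free energy is that of ideal gases at 1 atm and 298.15 K; where one molecule becomes two, vibration is traded for the free motion of a further molecule, and the entropy so gained puts the reaction energy in free energy below the electronic one.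

The acetoxymethyl member has a reaction energy of 36.4 kcal/mol in electronic energy, the 2-furyl member one of 29.3 kcal/mol, so that the 2-furyl member lies 7.1 kcal/mol lower.

The reaction energies in free energy are 18.5 kcal/mol (the acetoxymethyl member) and 12.3 kcal/mol (the 2-furyl member), so that the 2-furyl member lies 6.2 kcal/mol lower.

The 2-furyl member's reaction energy less the acetoxymethyl member's equals the energy of an exchange on paper, in which the 2-furyl member's reaction runs forwards and the acetoxymethyl member's backwards.

On going from electronic energy to free energy the reaction energy of the acetoxymethyl member shifts by -17.9 kcal/mol, the one of the 2-furyl member by -17.0 kcal/mol; the difference between the two changes by 0.9 kcal/mol, from -7.1 kcal/mol to -6.2 kcal/mol.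

The count for this class covers 170 pairs built from 138 reactions: signs aside, the median is 17.6 kcal/mol for a reaction energy's shift and 0.6 kcal/mol for a difference's change, and 1.1 kcal/mol bounds the change in eight pairs out of ten; ranking is possible in electronic energy for 136 pairs: in free energy the ranking comes out the same in 124, opposite in none, too close to call in 12; this pair is part of that count.

If the pair is a new one of this class, the difference in free energy can be put equal to the one in electronic energy, a rule that is off by 1.1 kcal/mol or less eight times out of ten; the ranking is kept in 124 of 136 ranked pairs; one reaction energy alone shifts by 17.6 kcal/mol in the median, at least double the 0.6 kcal/mol of a difference; agreement between the two settings is counted; the accuracy of the harmonic treatment is a separate matter.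

Held against that rule, this pair's difference changes by 0.9 kcal/mol, within the rule's 1.1 kcal/mol; the 2-furyl member stays the lower member, in electronic energy and in free energy.

How often such an estimate holds was counted on some computed cases of the class; for further cases it may hold less often.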